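`C=CC[N+:8](=[CH2:3])[O-:4].C[C:6]#[CH:9]>>C=CC[N:8]1[CH2:3][C:6](C)=[CH:9][O:4]1`

`C=CC[N+:8](=[CH2:3])[O-:4].CC(C)[C:6]#[CH:9]>>C=CC[N:8]1[CH2:3][C:6](C(C)C)=[CH:9][O:4]1`

The pair shown is made of two reactions of a single class: from left to right as drawn, a 1,3-dipolar cycloaddition of a nitrone to an alkyne each time.

One group separates the two reactions: the substituent on C6 is a methyl group in the methyl member and an isopropyl group in the isopropyl member. The left-hand side of each reaction holds two separate molecules. One is the same in both members, a nitrone whose N8 bears an allyl group, a double bond to the methylene carbon C3 and a single bond to O4, with a formal positive charge on N8 and a formal negative charge on O4. The other is a terminal alkyne, with C6 triply bonded to C9 and a hydrogen on C9. The right-hand side of each reaction holds one neutral molecule with a five-membered ring, in the ring sequence N8, C3, C6, C9, O4. Two bonds form, C3-C6 and O4-C9. C3-N8 drops to a single bond, and C6-C9 drops from a triple to a double bond. No pair of atoms bonded on the left-hand side is parted on the right-hand side. The changed group is attached directly to C6, an atom whose bonds change: an alkyne carbon on the left-hand side, a ring carbon on the right-hand side.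

Right-hand side less left-hand side, taken between the separate, relaxed molecules of the two sides: that is either member's reaction energy; the four numbers rest on the structures optimised at B3LYP-D3(BJ)/def2-SVP; which member has the lower, that is the more negative, reaction energy is said only for differences above 1.0 kcal/mol; neither the kind of energy nor the medium changes: each number is an electronic reaction energy in the gas phase.

At B3LYP-D3(BJ)/def2-SVP the methyl member shows a reaction energy of -49.0 kcal/mol, the isopropyl member one of -50.1 kcal/mol; the two differ by 1.1 kcal/mol, with the isopropyl member the lower.

Taken at ωB97M-V/def2-TZVP, the reaction energy is -48.8 kcal/mol in the methyl member's case and -49.7 kcal/mol in the isopropyl member's, 0.9 kcal/mol from each other: no lower member is named.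

The difference, the isopropyl member's reaction energy less the methyl member's, is itself a reaction energy: that of a formal exchange, the isopropyl member's reaction run forwards and the methyl member's run backwards.

The shifts from B3LYP-D3(BJ)/def2-SVP to ωB97M-V/def2-TZVP are +0.2 kcal/mol (the methyl member) and +0.4 kcal/mol (the isopropyl member); the difference was -1.1 kcal/mol and becomes -0.9 kcal/mol: a change of 0.2 kcal/mol.

For 293 pairs from 297 reactions of the class, 0.7 kcal/mol is the median size of a difference's change, 0.9 kcal/mol that of a reaction energy's shift; in eight pairs out of ten the change is 1.9 kcal/mol or less; ranking is possible at B3LYP-D3(BJ)/def2-SVP for 188 pairs: at ωB97M-V/def2-TZVP the ranking comes out the same in 174, opposite in none, too close to call in 14; this pair was itself counted.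

If the pair is a new one of this class, the difference at ωB97M-V/def2-TZVP can be put equal to the one at B3LYP-D3(BJ)/def2-SVP, a rule that is off by 1.9 kcal/mol or less eight times out of ten; the lower member stays the lower in 174 of 188 pairs that can be ranked; single reaction energies are shifted more, but less than twice as much: 0.9 kcal/mol against 0.7 kcal/mol in the median; the accuracy of either level is not what these counts test.

Held against that rule, this pair's difference changes by 0.2 kcal/mol, within the rule's 1.9 kcal/mol; the isopropyl member lies lower at B3LYP-D3(BJ)/def2-SVP, while at ωB97M-V/def2-TZVP no lower member can be named.

How often such an estimate holds was counted on some computed cases of the class; for further cases it may hold less often.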